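For the step `COC(=O)CS(=O)(=O)[N:5]=[S@@:3](C)[CH2:8][CH:7]=[CH2:2]>>COC(=O)CS(=O)(=O)[N:5]([CH2:2][CH:7]=[CH2:8])[S:3]C`, how high is the barrier and what does the transition state look like?

On seeing the structures, the forecaster thought that N5 would use its lone pair to attack the terminal alkene carbon C2. As drawn, from left to right, this step is a [2,3] rearrangement of an allyl sulfilimine to an N-allyl sulfenamide. The drawn reactant has sulfur S3 joined to N5 by a double bond, to a methyl group and to the allyl chain at C8. N5 also carries the sulfonyl group, and beyond that group stand a methylene carbon and the methyl ester. In the drawn product, N5 bears the allyl chain through C2 and a single bond to S3, and S3 keeps its methyl group. C2-N5 forms and C8-S3 breaks. C7-C8 rises to a double bond, and C2-C7 drops to a single bond.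

The forecaster reasoned that the sulfonyl group would pull electron density from N5 and that this would lower its nucleophilicity. That loss should raise the barrier somewhat. It argued that the carbon-sulfur bond should be cheap to break because that bond is long and weak. The forecaster expected a clearly exothermic step from the new carbon-nitrogen single bond and the relief of the polarized sulfur-nitrogen double bond. The barrier was thought to follow from this balance of a weakened nucleophile and a cheap cleavage. For the geometry, the forecaster expected C2-N5 to be long at the transition state because bond formation should still be at an early stage. It expected C8-S3 to be clearly stretched from its length in the reactant. The forecaster concluded that the transition state would be early because a downhill step should still resemble the reactant in its geometry.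

Now to the energies. Here the level is B3LYP-D3(BJ)/def2-TZVP//B3LYP-D3(BJ)/def2-SVP in the gas phase, energies are told in electronic energy and a barrier is measured from the reactant at its lowest located minimum, save where something else is named. Across the whole step the calculation gives a -13.8 kcal/mol reaction energy at B3LYP-D3(BJ)/def2-TZVP//B3LYP-D3(BJ)/def2-SVP in the gas phase, in electronic energy, between the reactant and the product, each at its lowest located minimum. The climb to the saddle point comes out as a 19.9 kcal/mol barrier at B3LYP-D3(BJ)/def2-TZVP//B3LYP-D3(BJ)/def2-SVP in the gas phase, in electronic energy, above the reactant at its lowest located minimum. The blind forecast of 22.0 kcal/mol for the barrier in electronic energy above the reactant at its lowest located minimum at B3LYP-D3(BJ)/def2-TZVP//B3LYP-D3(BJ)/def2-SVP in the gas phase came out 2.1 kcal/mol too high.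

The saddle point itself is a true one, with a single imaginary frequency of 233i cm-1, and the path has a single stage. Of the stretching of the two forming and breaking bonds in the imaginary mode, C2-N5 makes up 61%. For the new bond, the calculation ends at a C2-N5 distance of 1.47 Å at the product end of the path. The optimised saddle point has a C2-N5 distance of 2.39 Å at the transition state, and the forecast of 2.25 Å for C2-N5 came out 0.14 Å too short, which counts as a hit. The bond that breaks starts from a C8-S3 distance of 1.88 Å at the reactant end of the path and reaches a C8-S3 distance of 2.43 Å at the transition state. The forecast of 2.35 Å for C8-S3 came out 0.08 Å too short, which counts as a hit.

How far have the bonds come at the saddle point? Bond orders are Wiberg bond orders in the IAO basis and charges are IAO charges, at B3LYP-D3(BJ)/def2-SVP. The two bonds that form and break stand at a C2-N5 bond order of 0.24 at the transition state and a C8-S3 bond order of 0.40. Inside the allyl chain the calculation has a C7-C8 bond order of 1.42 and a C2-C7 bond order of 1.56. On the sulfur, the computed charges run from S3 with a charge of 0.88 e at the reactant end of the path to S3 with a charge of 0.58 e at the transition state. The nitrogen goes from N5 with a charge of -0.96 e at the reactant end of the path to N5 with a charge of -0.84 e at the transition state. Turning to progress, C2-N5 has made 25% of its change in bond order, and C8-S3 has made 53% of its change in bond order. At the transition state, C8-S3 is further along than C2-N5, with a synchronicity of 0.64 at the transition state. The two forming and breaking bonds have made 39% of their change in bond order on average at the transition state. The blind forecast that the transition state would be early holds: this is an early transition state.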